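Bonds to make in `C/[N:8]=[N+:2](\C)[N-:6]C(=O)C(F)(F)F.C1CC1[CH:9]=[CH2:4]>>C[N:8]1[N:2](C)[N:6](C(=O)C(F)(F)F)[CH2:4][C@@H:9]1C1CC1`: N8-C9 and N6-C4. N8-N2 drops to a single bond, and C9-C4 drops to a single bond. N2 and N6 stay joined. In the drawing the azimine carries a plus charge on N2 and a minus charge on N6, and the product carries neither. Methyl groups stand on N8 and N2, and the trifluoroacetyl group stands on N6. The alkene has the cyclopropyl group on C9, and C4 is its methylene end. So N8, N2, N6, C4 and C9 close into a five-membered ring in the product.

As drawn, from left to right, this step is a 1,3-dipolar cycloaddition of an azimine to an alkene.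

Note on the structures: the saddle point and the minima on both sides were optimised at B3LYP-D3(BJ)/def2-SVP, and every other level in these notes is a single point on those geometries. The saddle point is exo, with the cyclopropyl group as the reference group, and at the saddle point the reacting atoms form a ring of five atoms.

Open points to pin down. How high is the barrier at each level? What is the reaction energy at each level? How far does each barrier lie from the one at the geometry's own level?

Unless something else is named, an energy here is an electronic energy at B3LYP-D3(BJ)/def2-SVP in the gas phase, and a barrier is counted from the separated molecules. For the geometry's own level, the calculation gives a barrier in electronic energy above the separated molecules at B3LYP-D3(BJ)/def2-SVP in the gas phase that comes to 2.4 kcal/mol. With the basis set swapped, the same geometries give a barrier in electronic energy above the separated molecules at B3LYP-D3(BJ)/def2-TZVP//B3LYP-D3(BJ)/def2-SVP in the gas phase that comes to 9.4 kcal/mol. Then come the two other functionals, each with its own basis set. The first of them has a barrier in electronic energy above the separated molecules at M06-2X/6-31G(d)//B3LYP-D3(BJ)/def2-SVP in the gas phase that comes to 5.0 kcal/mol. The second has a barrier in electronic energy above the separated molecules at ωB97X-D/6-311+G(d,p)//B3LYP-D3(BJ)/def2-SVP in the gas phase that comes to 9.2 kcal/mol.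

Now the far end of the step, in the same order of levels. The geometry's own level gives a reaction energy of -42.8 kcal/mol in electronic energy between the separate, relaxed molecules of the two sides at B3LYP-D3(BJ)/def2-SVP in the gas phase. With the swapped basis set, the same geometries give a reaction energy of -32.6 kcal/mol in electronic energy between the separate, relaxed molecules of the two sides at B3LYP-D3(BJ)/def2-TZVP//B3LYP-D3(BJ)/def2-SVP in the gas phase. Next comes a reaction energy of -50.2 kcal/mol in electronic energy between the separate, relaxed molecules of the two sides at M06-2X/6-31G(d)//B3LYP-D3(BJ)/def2-SVP in the gas phase. The final entry is a reaction energy of -44.8 kcal/mol in electronic energy between the separate, relaxed molecules of the two sides at ωB97X-D/6-311+G(d,p)//B3LYP-D3(BJ)/def2-SVP in the gas phase.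

Last, the shifts of the barrier against the geometry's own level, again in that order. For the swapped basis set, in electronic energy in the gas phase, the change from B3LYP-D3(BJ)/def2-SVP to B3LYP-D3(BJ)/def2-TZVP//B3LYP-D3(BJ)/def2-SVP raises the barrier, counted from the separated molecules, by 7.0 kcal/mol. For the next level, in electronic energy in the gas phase, the change from B3LYP-D3(BJ)/def2-SVP to M06-2X/6-31G(d)//B3LYP-D3(BJ)/def2-SVP raises the barrier, counted from the separated molecules, by 2.6 kcal/mol. And for the final one, in electronic energy in the gas phase, the change from B3LYP-D3(BJ)/def2-SVP to ωB97X-D/6-311+G(d,p)//B3LYP-D3(BJ)/def2-SVP raises the barrier, counted from the separated molecules, by 6.8 kcal/mol.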